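Start with the groups on the reacting atoms, as drawn: `COC(=O)[C:6](S(C)(=O)=O)=[N+:8]=[N-:5].c1cc([C:3]#[CH:2])ccn1>>COC(=O)[C@@:6]1(S(C)(=O)=O)[N:8]=[N:5][C:3](c2ccncc2)=[CH:2]1`. The step drawn here, read from left to right, is a 1,3-dipolar cycloaddition of a diazo compound to an alkyne.

C6 is the diazo carbon of the left-hand molecule. Besides the nitrogens it carries two substituents: a methyl ester group, attached through its carbonyl carbon, and a methylsulfonyl group, attached through sulfur. It has no hydrogen. N8 is the inner nitrogen, bonded to C6 and N5, and it has the formal plus charge. N5 is the terminal nitrogen, with the formal minus charge, and it bears nothing else. The right-hand molecule is a pyridine with an ethynyl group on the ring carbon opposite the ring nitrogen. C3 is the inner alkyne carbon, bonded to that ring carbon. C2 is the terminal alkyne carbon and carries the one alkyne hydrogen. The pyridine nitrogen, the ester group and the sulfonyl group appear unchanged on both sides.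

Two bonds form, and both join the two molecules. C6-C2 is a new carbon-carbon bond, from the diazo carbon to the terminal alkyne carbon. N5-C3 is a new nitrogen-carbon bond, from the terminal nitrogen to the inner alkyne carbon. Nothing breaks. C6-N8 drops to a single bond. C2-C3, a triple bond as drawn, becomes a double bond. N8-N5 is drawn double on both sides, and the formal charges on N8 and N5 are gone from the product.

The product has a new five-membered ring made of C6, N8, N5, C3 and C2. C6 now bears four different groups and is a stereocentre as drawn: the ester, the sulfonyl, N8 and C2.

Both barriers count from the separated molecules, at B3LYP-D3(BJ)/def2-SVP, with geometries and harmonic frequencies of that level, as ideal gases at 298.15 K and 1 atm each; in this class two molecules meet at the saddle point. The Gibbs free energy of activation is the electronic barrier plus the changes in zero-point energy and thermal enthalpy, plus the entropy term, which is minus the temperature times the change in entropy. The barrier goes from 15.1 kcal/mol in electronic energy to 27.3 kcal/mol in free energy: by +12.2 kcal/mol. The entropy term alone comes to +12.0 kcal/mol: at the saddle point two molecules move as one unit, and free motion has turned into vibration. 227 reactions of the class are counted: their median correction is +12.8 kcal/mol, and four of five run from +11.6 kcal/mol to +14.4 kcal/mol; here it lies inside that range. Adding 12.8 kcal/mol to the electronic barrier of each of these reactions gave the one in free energy to within 1.6 kcal/mol in at least four cases in five: the margin to keep. For this reaction the sum is 27.9 kcal/mol, the computed barrier 27.3 kcal/mol: a gap of 0.6 kcal/mol, inside the margin.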